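Question: in this step, how far and which way is the barrier corrected, and what margin goes with a further step that has the same bond changes?

In `C[CH:8]([OH:7])[C:6]1(O)O[C:9]1=O>>C/[CH:8]=[C:6](\O)O[C:9](=O)[OH:7]`, the hydroxyl oxygen O7 sits on C8, which also bears a methyl group and a hydrogen and stands next to C6. This step is classed by the bonds that change in it: a carbon-oxygen bond forms, a carbon-carbon bond breaks, a carbon-oxygen bond breaks and a carbon-carbon single bond becomes a double bond; the other members are steps that start from one molecule, taken from two public data sets and computed anew, that share this pattern. For the class it counts which bonds change and which of them share an atom, nothing else in the molecule; no member has more than 10 non-hydrogen atoms.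

The reactant is a three-membered lactone: C6, C9 and the ring oxygen form the ring, and C9 carries the carbonyl oxygen. Besides C8 and its two ring bonds, C6 bears a hydroxyl group of its own. C9-O7 forms, joining the hydroxyl oxygen of C8 to the carbonyl carbon. C6-C9 breaks, which opens the three-membered ring. C8-O7 breaks, and C6-C8 rises to a double bond. At the saddle point, C6, C8, O7 and C9 form a ring of four atoms. The product is an open chain, a monoester of carbonic acid: C9 now bears the carbonyl oxygen, the ester oxygen and the hydroxyl group of O7, while C6 is an enol carbon with a hydroxyl group and the ester oxygen, double-bonded to C8, which bears the methyl group and a hydrogen.

Both barriers count from the minimum at the reactant end of the path, at B3LYP-D3(BJ)/def2-SVP in the gas phase, with geometries and harmonic frequencies of that level; in this class one molecule passes through the saddle point. At absolute zero the vibrations still hold energy, the zero-point energy; its change up to the saddle point corrects the electronic barrier. A correction of -2.0 kcal/mol leads from this step's barrier of 57.9 kcal/mol in electronic energy to 55.9 kcal/mol with zero-point energy. Among 325 steps of this class the correction runs from -4.3 kcal/mol to -2.0 kcal/mol in four cases of five, with -3.1 kcal/mol as its median; the step told here lies at the upper end of that range. An estimate for a further step of the class: its electronic barrier with 3.1 kcal/mol taken off, give or take 1.2 kcal/mol; at least four counted steps in five bear that out. The rule's answer for this step is 54.8 kcal/mol, the calculated barrier 55.9 kcal/mol; they part by 1.1 kcal/mol: inside the margin.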